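The forecaster had the drawn structures, the list of bonds that change, the chair shape of the path in question and the method to be used. It had no energy, no distance and no bond order from the calculation. The starting material is `C=COC/C=C\OC(C)C`, an allyl vinyl ether, and the product is the aldehyde `C=C[C@@H](CC=O)OC(C)C`. With labels the step reads `CC(C)O/[CH:9]=[CH:5]\[CH2:8][O:2][CH:4]=[CH2:1]>>CC(C)O[C@H:9]([CH2:1][CH:4]=[O:2])[CH:5]=[CH2:8]`. The drawing says what has to happen. C1-C9 forms and O2-C8 breaks. C4-O2 rises to a double bond, which is the new carbonyl group. C8-C5 rises to a double bond, the new terminal alkene. C1-C4 drops to a single bond, and C5-C9 drops to a single bond. The six reacting atoms O2, C4, C1, C9, C5 and C8 make up a ring at the transition state, and that ring is a chair. The isopropoxy group stands on C9, the carbon that takes the new carbon-carbon bond.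

The forecaster reasoned that this isopropoxy group was the only special feature. It thought the cis double bond would put the group in a pseudo-axial place in the chair, and it expected this to cost some energy. The forecaster argued that the oxygen lone pair would feed electrons into the allyl part as the carbon-oxygen bond loosens. That help was expected to take something off the barrier of the unsubstituted ether, and the axial placement was expected to give part of it back. The forecaster pictured a dissociative transition state, in which the breaking bond would be stretched considerably while the forming bond would still be long. It reasoned that the product should lie well below the starting material and that the new bond would be far from made, so the saddle point was expected on the early side.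

Now the geometry of the optimised saddle point, which has a single imaginary frequency of 363i cm-1. The new carbon-carbon contact comes out with C1-C9 at 2.46 Å at the transition state, to be set against C1-C9 at 1.54 Å at the product end of the path. The blind forecast of 2.30 Å for C1-C9 at the transition state was 0.16 Å too short. The ether bond that has to go starts with O2-C8 at 1.43 Å at the reactant end of the path, and the saddle point has O2-C8 at 2.04 Å at the transition state. For this distance, the forecast of 1.95 Å for O2-C8 was 0.09 Å too short, which counts as a hit.

Distances alone do not say how much bonding is left, so the bond orders are the next thing to ask about. A word on definitions: charges are IAO charges and bond orders are Wiberg bond orders in the IAO basis, at B3LYP-D3(BJ)/def2-SVP. The calculation finds a bond order of 0.26 for C1-C9 at the transition state and a bond order of 0.34 for O2-C8. Around the rest of the ring there are a bond order of 1.45 for C4-O2, a bond order of 1.47 for C8-C5 and a bond order of 1.50 for C1-C4. The remaining ring bond has a bond order of 1.41 for C5-C9. Measured as progress, C1-C9 has covered 27% of the way to its product bond order, and O2-C8 has covered 63% of the way to its product bond order. In sequence, along the path O2-C8 changes before C1-C9, and the path runs in one stage. The ether oxygen carries -0.33 e on O2 at the reactant end of the path and -0.44 e on O2 at the transition state. Over both bonds, the two forming and breaking bonds have made 45% of their change in bond order on average. As to where on the path the saddle point lies, the blind forecast that the transition state would be early does not hold: the saddle point is central.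

What remains is the energy. The convention first: energies are given in free energy (low modes after Grimme, 1 atm) at M06-2X/def2-TZVP//B3LYP-D3(BJ)/def2-SVP in the gas phase, unless something else is named, and a barrier is counted from the minimum at the reactant end of the path. From end to end the step has a reaction energy in free energy (low modes after Grimme, 1 atm) between the minima at the two ends of the path at M06-2X/def2-TZVP//B3LYP-D3(BJ)/def2-SVP in the gas phase that comes to -11.9 kcal/mol. How high the climb is depends on the functional used for the energy: keeping the structures of the saddle point and of the minima on both sides as B3LYP-D3(BJ)/def2-SVP gave them, the barrier in free energy (low modes after Grimme, 1 atm) above the minimum at the reactant end of the path in the gas phase is 25.1 kcal/mol at B3LYP-D3(BJ)/def2-SVP, 27.5 kcal/mol at B3LYP/6-31G(d), 27.1 kcal/mol at PBE0-D3(BJ)/def2-TZVP, 30.7 kcal/mol at ωB97M-V/def2-TZVP and 31.9 kcal/mol at M06-2X/def2-TZVP. Against the last of these values, the blind forecast of 27.5 kcal/mol for the barrier in free energy (low modes after Grimme, 1 atm) above the minimum at the reactant end of the path at M06-2X/def2-TZVP//B3LYP-D3(BJ)/def2-SVP in the gas phase was 4.4 kcal/mol too low.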